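`[CH:4]#[N+:3][S-:5].CO[C:6]1=[CH:2]CCC1=O>>CO[C@:6]12C(=O)CC[C@H:2]1[S:5][N:3]=[CH:4]2`

`C[C:4]#[N+:3][S-:5].CO[C:6]1=[CH:2]CCC1=O>>CO[C@@:6]12C(=O)CC[C@@H:2]1[S:5][N:3]=[C:4]2C`

Taken from left to right as drawn, each of the two reactions is a 1,3-dipolar cycloaddition of a nitrile sulfide to an alkene.

Common to the hydrogen member and the methyl member is the alkene partner on the left-hand side: a five-membered ring ketone with a methoxy group on one alkene carbon. That carbon is C6, which is also bonded to the carbonyl carbon of the ring; the other alkene carbon, C2, carries one hydrogen and a ring methylene. Beside this partner stands, in each member, the nitrile sulfide, a chain of C4, N3 and S5 with a positive formal charge on N3 and a negative one on S5. The right-hand side of each member is a single neutral molecule made of two fused five-membered rings. It has two bonds that the left-hand side lacks: C4-C6 and S5-C2 form, closing a new ring through C6, C2, S5, N3 and C4. C4-N3, a triple bond on the left, is a double bond on the right, and C6-C2 drops to a single bond. No bond is broken. The one group that is changed stands on C4: a hydrogen in the hydrogen member, a methyl group in the methyl member. On both sides it sits directly on C4, an atom whose bonds change.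

The four reaction energies are electronic energies, computed at B3LYP-D3(BJ)/def2-SVP; reaction energies are ranked with their signs, the more negative being the lower, and not ranked at 1.0 kcal/mol or less apart; the four numbers rest on the structures optimised in the gas phase; both reaction energies are defined alike: the difference between the separate, relaxed molecules of the two sides, with the left-hand side subtracted.

The hydrogen member's reaction energy in the gas phase amounts to -35.9 kcal/mol, the methyl member's to -35.0 kcal/mol; the two differ by 0.9 kcal/mol: too close to call.

The reaction energies in a conductor-like polarizable continuum model of toluene are -34.1 kcal/mol (the hydrogen member) and -31.9 kcal/mol (the methyl member), so that the hydrogen member lies 2.2 kcal/mol lower.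

Run the methyl member's reaction forwards and the hydrogen member's backwards, on paper: the energy of that exchange is the methyl member's reaction energy less the hydrogen member's.

On going from the gas phase to the conductor-like model of toluene the reaction energy of the hydrogen member shifts by +1.8 kcal/mol, the one of the methyl member by +3.1 kcal/mol; the difference between the two changes by 1.3 kcal/mol, from +0.9 kcal/mol to +2.2 kcal/mol.

From 621 reactions of this class 1,131 pairs were formed and counted: a pair's difference changes by a median of 0.4 kcal/mol, against 1.4 kcal/mol for a reaction energy alone, both as sizes; in eight pairs out of ten the change is 0.8 kcal/mol or less; a lower member is named in the gas phase in 879 pairs; in the conductor-like model of toluene that member stays lower in 854, gives way in 1, and the call is too close in 24; this pair is one of the pairs counted for the class.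

Looking ahead to the next pair of this class, take the difference in the conductor-like model of toluene to be its value in the gas phase: within 0.8 kcal/mol of that value eight times out of ten; in 854 of the 879 ranked pairs the lower member stays the same; for a single reaction energy the median shift is 1.4 kcal/mol: at least twice a difference's 0.4 kcal/mol; the 0.8 kcal/mol reflects how the differences scatter, not how accurate the continuum model is.

This pair: a change of 1.3 kcal/mol in the difference, outside the 0.8 kcal/mol that covers eight pairs in ten; no ranking can be given in the gas phase; in the conductor-like model of toluene the hydrogen member is the lower.

How often such an estimate holds was counted on some computed cases of the class; for further cases it may hold less often.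

The gas-phase reaction energies are better taken from ωB97M-V/def2-TZVP, which on the same geometries gives -43.7 kcal/mol for the hydrogen member and -42.2 kcal/mol for the methyl member.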